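`C/[N+:6]([CH2-:5])=[CH:8]/[C:2](C)=[O:7].CCO[C:4]#[CH:1]`

In the reaction as drawn, an acetyl group sits on C8 and an ethoxy group on C4: `C/[N+:6]([CH2-:5])=[CH:8]/[C:2](C)=[O:7].CCO[C:4]#[CH:1]>>CCO[C:4]1=[CH:1][CH2:5][N:6](C)[C@@H:8]1[C:2](C)=[O:7]`. As drawn, from left to right, this step is a 1,3-dipolar cycloaddition of an azomethine ylide to an alkyne. The ylide `[CH2-:5]/[N+:6](C)=[CH:8]\[C:2](C)=[O:7]` carries its formal positive charge on N6, which also bears a methyl group, and its formal negative charge on the methylene carbon C5. N6 is double-bonded to C8, a carbon bearing one hydrogen and the acetyl group, whose carbonyl carbon is C2 and whose oxygen is O7. The alkyne `[CH:1]#[C:4]OCC` is an ethyl ether: C4 bears the ethoxy oxygen, and C1, the other end of the triple bond, bears one hydrogen. Two bonds form: C8-C4, between the carbons bearing the acetyl and ethoxy groups, and C5-C1, between the methylene carbon and the terminal alkyne carbon. C4-C1 drops from a triple to a double bond, and N6-C8 from a double to a single bond. The product `CCO[C:4]1=[CH:1][CH2:5][N:6](C)[C@@H:8]1[C:2](C)=[O:7]` holds a new five-membered ring of N6, C5, C1, C4 and C8, and no formal charge remains on N6 or C5. C8 is now a stereocentre bearing hydrogen and the acetyl group, and C4 bears the ethoxy group on the ring's double bond to C1. The class here is one where two molecules meet at the saddle point; the barriers stand above the separated molecules, and B3LYP-D3(BJ)/def2-SVP supplied energies, geometries and harmonic frequencies, for ideal gases at 298.15 K, 1 atm each. From electronic to Gibbs free energy a barrier adds three changes: zero-point energy, thermal enthalpy, and entropy times minus the temperature. The electronic barrier of this step, 2.0 kcal/mol, becomes 15.0 kcal/mol in free energy: the correction amounts to +13.0 kcal/mol. By itself the entropy term is +12.6 kcal/mol: two molecules that moved freely are one unit at the saddle point, and that motion is now vibration. Four in five of 209 counted steps of the class show a correction from +11.9 kcal/mol to +15.4 kcal/mol, median +13.2 kcal/mol; this step's correction lies inside that range. With only the electronic barrier of a further step in hand: add 13.2 kcal/mol, keep 2.2 kcal/mol as margin; at least four of five counted steps lay inside. The rule's answer for this step is 15.2 kcal/mol, the calculated barrier 15.0 kcal/mol; they part by 0.2 kcal/mol: inside the margin.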